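A: `O=C(NC[C@@H]1[C@@H]2[C@H]1[CH2:3][N:4]([C:5](=[O:6])/[CH:7]=[CH:2]/c1cc(Cl)cc(Cl)c1)[CH2:1]2)c1ccc2[nH]c(=O)oc2c1`

B: Start at the dichlorophenyl ring, with both chlorines meta to the attachment point. That ring holds C2, C2 carries a double bond to C7, and C7 is bonded to the carbonyl carbon C5, which holds O6 and N4.

A: And beyond N4?

B: N4 closes a five-membered ring through C1 and C3. That ring is fused to a cyclopropane, whose free carbon sends a methylene and a secondary amide out to a benzoxazolone at the far end.

A: The moving part is the bond C5-N4, then.

B: No bond forms or breaks: this is a turn around the bond from carbon to nitrogen in a tertiary amide.

A: The atoms to follow are O6 on one side of that axis and the ring carbons C1 and C3 on the other.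

B: The geometries and energies were obtained with a neural network potential named OrbMol v2.

A: Tell me the forecast first, the one made from the drawing alone.

B: The forecaster read C5-N4 as a partial double bond, fed by the lone pair of N4 spreading into the carbonyl, and judged that losing this overlap would account for most of the barrier. The ring around N4 seemed likely to hold the nitrogen planar and donating well, which pushed the estimate a little above an open dialkyl amide, and the tied-back C1 and C3 offered no strain to relieve. Against that, the alkene on the carbonyl competed for its electron demand and weakened the donation, while the dichlorophenyl group looked too remote to matter much. The gas phase offered nothing to support the polar ground form, which pulled the barrier down again. Both planar forms differed only in which ring carbon faced O6, and the distant arm on the cyclopropane left them almost equal unless a folded contact intervened. At the saddle the forecaster pictured N4 pyramidal, its lone pair perpendicular to the carbonyl, the axis stretched toward a single bond and the alkene still conjugated with the carbonyl.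

A: What did the calculation find?

B: Energies are gas-phase electronic energy, counted from the first minimum. The path climbs to a barrier of 17.7 kcal/mol. The path began from one starting conformer. The guess for the barrier, 15.0 kcal/mol, ended up 2.7 kcal/mol too low.

A: How do the two ends compare?

B: The end lies at -0.2 kcal/mol against the start, which counts as level. The side of O6 is held by C3 in the first minimum and by C1 in the second minimum.

A: What happens along the axis?

B: C5-N4 reads 1.43 Å at the saddle point, against 1.36 Å in the first minimum and 1.36 Å in the second minimum. For the axis at the transition state the forecast came to 1.45 Å, 0.02 Å too long.

A: And around the nitrogen?

B: The sum of the three bond angles at N4 is 360° in the first minimum, about 340° in the transition state and 360° in the second minimum.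

A: What about the carbonyl and the alkene beside it?

B: At the saddle point C5-O6 measures 1.21 Å; it is 1.22 Å in the first minimum and 1.22 Å in the second minimum. At the transition state the departure from flat about C5-C7 comes to about 0°; it is about 5° in the first minimum and about 10° in the second minimum.

A: Give me the torsions.

B: The dihedral angle O6-C5-N4-C1 reads 64° in the transition state, against about 180° in the first minimum and about 5° in the second minimum. The torsion angle O6-C5-N4-C3 moves from about -5° through -64° at the saddle to about 180°.

A: How many routes over the top were followed?

B: Only one of the two paths over the top was calculated.

A: Where do the ring carbons sit on that route?

B: At the saddle point C3 and C1 straddle the carbonyl plane and lean toward O6.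

A: And what stands behind these energies?

B: The potential was fitted to ωB97M-V/def2-TZVPD.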